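How far along its path does the saddle point of this step lie, and where does that place the step among others of its class?

At the reactant end of the path, before any bond has started to change, there are two separate molecules, an azomethine ylide and an alkene. The reaction as drawn is `C/[N+:4]([CH2-:8])=[CH:5]/C#N.NC(=O)[CH:3]=[CH2:9]>>C[N:4]1[CH2:8][C@@H:3](C(N)=O)[CH2:9][C@H:5]1C#N`. The step drawn here, read from left to right, is a 1,3-dipolar cycloaddition of an azomethine ylide to an alkene.

The ylide, `C/[N+:4]([CH2-:8])=[CH:5]/C#N`, offers three reacting atoms in a chain: C8, N4 and C5. N4 stands in the middle and carries the formal positive charge. It also bears a methyl group. C8 is a methylene end with the formal negative charge, and a single line joins it to N4 in the drawing. C5 has one hydrogen and a double bond to N4 as drawn, and it bears a cyano group. The alkene, `NC(=O)[CH:3]=[CH2:9]`, offers two reacting atoms, C3 and C9, joined by a double bond. C3 has one hydrogen and bears a primary carboxamide group. C9 is the terminal methylene end, with two hydrogens and no other group.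

Two bonds form, and each joins an end of the ylide to a carbon of the alkene. C5-C9 forms between the carbon with the cyano group and the methylene end of the alkene. C8-C3 forms between the methylene end of the ylide and the carbon with the carboxamide group. C9-C3 and N4-C5 each drop to a single bond. No bond breaks as drawn.

The product end is one molecule, `C[N:4]1[CH2:8][C@@H:3](C(N)=O)[CH2:9][C@H:5]1C#N`, with no formal charge on any atom. It holds a five-membered ring with one nitrogen, and the ring runs N4, C8, C3, C9, C5 and back to N4. The methyl group stays on N4, the carboxamide group on C3 and the cyano group on C5. C3 and C5 are drawn as stereocentres, each with one hydrogen, while C8 and C9 are ring methylene groups. Between these two ends lies one saddle point, and its shape is exo, with the carboxamide's carbonyl group s-trans to the reacting C9-C3 double bond.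

Counted from the complex of the two partners, the energies are electronic, at B3LYP-D3(BJ)/def2-SVP in the gas phase; how far a bond has come is measured by the share made of its change in Wiberg bond order from end to end of the path. 4.5 kcal/mol up to the saddle point, -42.8 kcal/mol from end to end of the path. The saddle point has C5-C9 at 2.42 Å (bond order 0.27) and C8-C3 at 2.33 Å (bond order 0.29). On the mean the two forming bonds have come 27% of their way at the saddle point; the 258 steps of its class computed alike show a median of 27%, eight of ten between 20% and 30%: this step lies inside that span. Of these steps the half with a reaction energy of -43.0 kcal/mol or under has its saddle points at a median of 26%, the other half at 27%: within a point of each other: in this class the two halves do not part; this step is of the less downhill half. Its class beside two others computed alike, in the order of their median reaction energies; each gives that median and the median of how far the bonds have come at the saddle points: this step's own class, 258 steps: -43.0 kcal/mol, 27%; 54 steps of the kind a ring closure of an alpha-diazoimine to a 1,2,3-triazole: -22.4 kcal/mol, 20%; 42 steps of the kind a Chugaev elimination: +2.6 kcal/mol, 45%. Eight of ten or more of the steps of this step's class keep within 7 points of its median; allow for as much on a next step of the class. For steps of this kind the more reliable ωB97M-V/def2-TZVP puts the reaction energy about 9 kcal/mol lower than B3LYP-D3(BJ)/def2-SVP does, which would make it about -52 kcal/mol for this step. At ωB97M-V/def2-TZVP the median reaction energy for this step's class would be about -52 kcal/mol in place of -43.0 kcal/mol.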